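`C[CH:6]=[N+:7]=[N-:9].C[C:5](C)=[CH2:3]`

Notes to self on the ring of five reacting atoms. Whichever way the two molecules meet, the atoms in play are C6, N7 and N9 of `C[CH:6]=[N+:7]=[N-:9]` and C3 and C5 of `C[C:5](C)=[CH2:3]`. C6 carries a methyl group and a hydrogen, N9 is the terminal nitrogen with the formal negative charge, C3 is the methylene end of the alkene, and C5 carries the two methyl groups.

The fork is about which alkene carbon goes to which end. On the substituted carbon at nitrogen path, C6-C3 forms and N9-C5 forms, giving `C[C@@H:6]1[CH2:3][C:5](C)(C)[N:9]=[N:7]1`. On the substituted carbon at carbon path, C6-C5 forms and N9-C3 forms, giving `C[C@@H]1N=NCC1(C)C`. Both products are five-membered rings holding a nitrogen-nitrogen double bond. In each, the alkene double bond and the C6-N7 double bond drop to single bonds as drawn.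

Questions to carry forward. How far have the new bonds come at each saddle point? How evenly do the bond changes run? How high is each barrier, and how wide is the gap?

One convention for the bonds: the bond orders are of Wiberg's kind, in the IAO basis, at B3LYP-D3(BJ)/def2-SVP.

Substituted carbon at nitrogen path. Here C6-C3 has made 34% of its change in bond order at the transition state of the substituted carbon at nitrogen path, and N9-C5 has made 28% of its change in bond order. As a measure of evenness, this saddle point shows a synchronicity of 0.89 at the transition state of the substituted carbon at nitrogen path.

Substituted carbon at carbon path. Here C6-C5 has made 35% of its change in bond order at the transition state of the substituted carbon at carbon path, and N9-C3 has made 33% of its change in bond order. On the sequence of the pair, C6-C5 and N9-C3 are about equally far along at the transition state of the substituted carbon at carbon path.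

Where on the way from reactants to products do these saddle points lie? The calculation finds that the transition state is early in both paths.

Now the energies, and their convention: what follows is electronic energy at ωB97M-V/def2-TZVP on geometries from B3LYP-D3(BJ)/def2-SVP in the gas phase wherever nothing else is named, with each barrier counted from the separated molecules.

What do the two products give back? For the ring closures, the reaction energy in electronic energy between the separate, relaxed molecules of the two sides at ωB97M-V/def2-TZVP//B3LYP-D3(BJ)/def2-SVP in the gas phase on the substituted carbon at carbon path, -38.9 kcal/mol, is higher than that on the substituted carbon at nitrogen path, -42.5 kcal/mol.

How high are the barriers from the common zero? In the calculation, going from the substituted carbon at carbon path to the substituted carbon at nitrogen path lowers the barrier in electronic energy above the separated molecules at ωB97M-V/def2-TZVP//B3LYP-D3(BJ)/def2-SVP in the gas phase by 2.8 kcal/mol, from 18.6 kcal/mol to 15.8 kcal/mol. The verdict: the substituted carbon at nitrogen path is favoured over the substituted carbon at carbon path, of the paths computed.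

What sets the two saddle points apart? On overall bond formation, the mean share of their change in bond order that the two forming bonds have made at the transition state of the substituted carbon at carbon path, 34%, and that at the transition state of the substituted carbon at nitrogen path, 31%, are about the same. On evenness, the synchronicity at the transition state of the substituted carbon at carbon path, 0.97, is larger than that at the transition state of the substituted carbon at nitrogen path, 0.89.

How does the comparison look at the level of the geometries themselves? There, the barrier in electronic energy above the separated molecules at B3LYP-D3(BJ)/def2-SVP in the gas phase on the substituted carbon at nitrogen path, 12.2 kcal/mol, is lower than that on the substituted carbon at carbon path, 14.9 kcal/mol.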